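`COc1cccc([C:10](=[O:1])[CH:3]=[C:8]=[O:9])c1.C[C:6]#[CH:7]>>COc1cccc(-[c:10]2[o:1][c:6](C)[cH:7][c:8](=[O:9])[cH:3]2)c1`

`COc1cccc([C:10](=[O:1])[CH:3]=[C:8]=[O:9])c1.CO[C:6]#[CH:7]>>COc1cccc(-[c:10]2[o:1][c:6](OC)[cH:7][c:8](=[O:9])[cH:3]2)c1`

Each of the two reactions drawn here, read from left to right, is a [4+2] cycloaddition of an alpha-oxoketene with an alkyne to a 4H-pyran-4-one.

Both reactions start from the same ketene partner. It is a benzene ring with a methoxy group and, meta to that group, a ketone carbon, C10. C10 holds the oxygen O1 and is joined to C3, a carbon with one hydrogen, which is doubly bonded to the ketene carbon C8, and C8 carries O9. The benzene ring and its methoxy group come through unchanged in both reactions. The other partner is a terminal alkyne in both, with C6 triply bonded to C7 and a hydrogen on C7.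

Two bonds form, the same pair in both reactions: O1-C6 and C8-C7. As drawn, no bond breaks outright, and the bonds in between are redrawn: O1-C10 drops to a single bond, C10-C3 rises to a double bond, C3-C8 drops to a single bond, and C6-C7 goes from triple to double.

The one group that changes sits on C6: the methyl member has a methyl group there, and the methoxy member has a methoxy group, bound through its oxygen. C6 is one end of a new bond, so the changed group stands directly on a reacting atom.

Each product is a pyranone, a six-membered ring with one oxygen in it. Round the ring run O1, C10, C3, C8, C7 and C6; the benzene ring hangs on C10, O9 is the ketone oxygen on C8, and the group from the alkyne stays on C6.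

One set of geometries, from the gas phase, serves both media; the two barriers have one kind of zero: the separated molecules; the numbers compared are electronic energies at B3LYP-D3(BJ)/def2-SVP; a gap is called only where it is larger than 1.0 kcal/mol.

For the methyl member the barrier in the gas phase is 12.6 kcal/mol, for the methoxy member it is 3.4 kcal/mol; the methoxy member's is the lower by 9.2 kcal/mol.

In a conductor-like polarizable continuum model of acetonitrile, the methyl member has a barrier of 14.8 kcal/mol and the methoxy member one of 6.0 kcal/mol; the methoxy member's is the lower by 8.8 kcal/mol.

Between the gas phase and the conductor-like model of acetonitrile the two barriers move by +2.2 kcal/mol (the methyl member) and +2.6 kcal/mol (the methoxy member); the gap between the two, counted as the methoxy member's barrier less the methyl member's, changes from -9.2 kcal/mol to -8.8 kcal/mol, by 0.4 kcal/mol.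

Across 299 counted pairs of 216 reactions in this class, a single barrier moves by a median of 2.6 kcal/mol, the gap of a pair by a median of 0.4 kcal/mol, signs left aside; eight of ten gaps keep within 0.7 kcal/mol; the order that is called in the gas phase, in 196 pairs, stands in the conductor-like model of acetonitrile in 170, is turned round in 2 and is too close to call in 24; the count holds this pair too.

When a further pair of the class is taken up, the gap in the gas phase carries over to the conductor-like model of acetonitrile as it is, within 0.7 kcal/mol in eight cases of ten; the barriers themselves move at least twice as far: 2.6 kcal/mol in the median against 0.4 kcal/mol; none of these numbers says how accurate the continuum model is.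

With 0.4 kcal/mol, the move of this pair's gap lies within the 0.7 kcal/mol that eight of ten keep; the methoxy member has the lower barrier in the gas phase and in the conductor-like model of acetonitrile alike: the order holds.

How often such an estimate holds was counted on some computed cases of the class; for further cases it may hold less often.

On the same geometries the more reliable ωB97M-V/def2-TZVP gives gas-phase barriers of 20.4 kcal/mol for the methyl member and 10.3 kcal/mol for the methoxy member.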